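Let us put the step on the board: `C=[C:8]=[CH:2][CH:7](N)[CH2:1][CH3:9]>>C=[CH:8]/[CH:2]=[CH:7]\N.[CH2:9]=[CH2:1]`.

The forecaster thought at once of a retro-ene fragmentation. The forecaster reasoned that C8 would take H9 from C9 in one concerted act, and that C7-C1 would break to release ethylene. The forecaster pictured H9, C9, C1, C7, C2 and C8 as a cyclic transition state of six atoms.

Let us read the drawing ourselves before we go on. C7 carries the amino group, and it is joined to C2 of the allene and to C1 of the ethyl group, whose methyl end is C9. Across the arrow, C8-H9 forms, C9-H9 and C7-C1 break, C7-C2 and C1-C9 each rise to a double bond, and C2-C8 drops to a single bond.

Now the forecaster's route to a barrier. The forecaster argued that the nitrogen lone pair should ease the loss of C7-C1. It reasoned that the new double bond at C7 would conjugate with that nitrogen. It thought that the allene would accept a hydrogen better than a simple alkene would. The forecaster judged that a carbon-carbon bond and a carbon-hydrogen bond would be breaking with only partial compensation at the transition state. It concluded that the barrier should stand somewhat below an unactivated retro-ene value. For the geometry, the forecaster pictured C7-C1 as stretched but not yet gone, and it pictured H9 between C9 and C8. It reasoned that such a transition state should be fairly synchronous. The forecaster concluded that the transition state would be central.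

Now we turn to the calculation, and we take the heavy atoms on the board to begin with. The reactant has a C7-C1 distance of 1.54 Å at the reactant end of the path. The saddle point has a C7-C1 distance of 2.10 Å at the transition state. The forecast of 2.15 Å for C7-C1 came out 0.05 Å too long, which counts as a hit.

Next we follow the hydrogen on its way across the ring. The reactant has a C9-H9 distance of 1.10 Å at the reactant end of the path. The product has a C8-H9 distance of 1.10 Å at the product end of the path. Between those two ends, the saddle point has a C9-H9 distance of 1.39 Å at the transition state and a C8-H9 distance of 1.37 Å. The forecast of 1.45 Å for C8-H9 came out 0.08 Å too long, which counts as a hit.

What motion carries the structure over the top? The optimised saddle point has a single imaginary frequency of 1312i cm-1. Of the stretching of the three forming and breaking bonds in the imaginary mode, C9-H9 makes up 51%. Of the stretching of the three forming and breaking bonds in the imaginary mode, C8-H9 makes up 48%. Of the stretching of the three forming and breaking bonds in the imaginary mode, C7-C1 makes up 1%.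

How far has each bond come at that point? We need one convention for this: bond orders are Wiberg bond orders in the IAO basis and charges are IAO charges, at B3LYP-D3(BJ)/def2-SVP. On the board go a C8-H9 bond order of 0.46 at the transition state, a C9-H9 bond order of 0.46 and a C7-C1 bond order of 0.45. The carbon framework shows a C1-C9 bond order of 1.39, a C7-C2 bond order of 1.36 and a C2-C8 bond order of 1.38. On the board we write C8-H9 has made 48% of its change in bond order, C9-H9 has made 52% of its change in bond order, and C7-C1 has made 54% of its change in bond order. The three forming and breaking bonds have made 51% of their change in bond order on average. The calculation assigns a synchronicity of 0.97 at the transition state. On the question of position, the blind forecast that the transition state would be central holds: the saddle point is central.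

That leaves the energy of the step. Energies are given in electronic energy at ωB97M-V/def2-TZVP//B3LYP-D3(BJ)/def2-SVP in the gas phase, unless something else is named, and a barrier is counted from the minimum at the reactant end of the path. For the whole step we write down a 7.8 kcal/mol reaction energy in electronic energy between the minima at the two ends of the path at ωB97M-V/def2-TZVP//B3LYP-D3(BJ)/def2-SVP in the gas phase. For the climb itself the calculation gives a barrier of 58.6 kcal/mol in electronic energy above the minimum at the reactant end of the path at ωB97M-V/def2-TZVP//B3LYP-D3(BJ)/def2-SVP in the gas phase. The blind forecast of 43.0 kcal/mol for the barrier in electronic energy above the minimum at the reactant end of the path at ωB97M-V/def2-TZVP//B3LYP-D3(BJ)/def2-SVP in the gas phase came out 15.6 kcal/mol too low.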